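Student: In `C=[C:7]([OH:5])/[CH:6]=[C:4](\N)O>>C=[C:7]=[CH:6][C:4](N)(O)[OH:5]`, which bonds are made and broken, and what barrier does this step have in two kinds of calculation?

Tutor: The bond to be made is C4-O5, and the bond to be broken is C7-O5. Sorted by what happens to the bonds, this step stands with steps that start from one molecule, from two public data sets, recomputed alike, in which likewise a carbon-oxygen bond forms, a carbon-oxygen bond breaks, a carbon-carbon single bond becomes a double bond and a carbon-carbon double bond becomes a single bond. Membership goes by the changing bonds and by which of them share an atom, not by what else the molecule bears; the largest member has 10 non-hydrogen atoms. Take the reactant along its open chain of four carbons. A methylene end is double-bonded to C7. C7 carries the hydroxyl oxygen O5 and is singly bonded to C6, a carbon bearing one hydrogen. C6 is double-bonded to C4, and C4 carries an amino group and a second hydroxyl group. The chain thus holds two carbon-carbon double bonds, joined through the single bond C7-C6. In this step the hydroxyl oxygen O5 is handed from C7 to C4, and at the saddle point C4, O5, C7 and C6 make up a ring of four atoms. In the same step, C4-C6 drops to a single bond and C7-C6 rises to a double bond. New in the product are two adjacent carbon-carbon double bonds at C7, which now bears no oxygen. C4 now bears the amino group and two hydroxyl groups, one of them with O5.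

Barriers from the minimum at the reactant end of the path, in electronic energy, in the gas phase, on geometries optimised at B3LYP-D3(BJ)/def2-SVP. -4.6 kcal/mol: by so much this step's barrier moves from M06-2X/def2-TZVP, 71.8 kcal/mol, to ωB97M-V/def2-TZVP, 67.2 kcal/mol. Eight of ten of the 302 steps of its class computed alike show a move between -4.7 kcal/mol and -2.9 kcal/mol, with a median of -3.6 kcal/mol: this step lies inside that span. For a next step computed alike expect the barrier at ωB97M-V/def2-TZVP within 1.1 kcal/mol of its barrier at M06-2X/def2-TZVP plus the class's median: it held in eight of ten or more of these steps. This step's own barriers, 71.8 kcal/mol at M06-2X/def2-TZVP and 67.2 kcal/mol at ωB97M-V/def2-TZVP, differ by 4.6 kcal/mol; with the median added the sum reads 68.2 kcal/mol and misses by 1.0 kcal/mol: within the allowance. This step is itself among the 302 steps counted.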